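`C[C@@H]1CC[C:7](=[O:3])[C@](C)(O)/C=C2/CC(C)(C)C[C@@H]21.[IrH+:4]<-1<-2<-3<-45(<-[cH]6[cH]1[cH-]2[cH]4[cH]63)<-[NH:1](CC[O:5]5)C`

The groups next to the metal are where your question starts: Ir4 holds hydrogen H4, and the neighbouring nitrogen N1 holds hydrogen H1. N1 also carries a methyl group and a carbon chain that ends at O5, and O5 is bonded to Ir4, which completes a chelate ring. Here is the step you asked about.

`C[C@@H]1CC[C:7](=[O:3])[C@](C)(O)/C=C2/CC(C)(C)C[C@@H]21.[IrH+:4]<-1<-2<-3<-45(<-[cH]6[cH]1[cH-]2[cH]4[cH]63)<-[NH:1](CC[O:5]5)C>>C[C@@H]1CC[C@@H:7]([OH:3])[C@](C)(O)/C=C2/CC(C)(C)C[C@@H]21.[Ir+:4]<-1<-2<-3<-45([N:1](CC[O:5]5)C)<-[cH]5[cH]4[cH]1[cH]3[cH-]52`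

What happens here is the reduction of a carbonyl group by an iridium hydride and the amine bound beside it. In the starting complex Ir4 carries cyclopentadienyl and an amino alkoxide. Behind coordinates and energies stands a neural network potential, OrbMol v2. Now read the partner molecule. It is a ketone, with C7 double-bonded to O3 inside a fused ring framework. The carbon next to C7 carries a methyl group and a hydroxyl group, and an alkene links that carbon to the fused ring, which has a carbon with a pair of methyl groups. The atoms to watch are H4, H1, C7 and O3. As drawn, C7-H4 and O3-H1 form while Ir4-H4 and N1-H1 break.

The drawing leaves some questions open. Do the drawn molecules meet as separate partners? The two drawn molecules lie together as a single complex at the start and at the end. What charge does the whole carry? The whole is neutral, as the charges drawn on the metal and on its ring cancel. Where do H4 and H1 stand at the top of the path? At the saddle point the hydride lies nearer to carbon than to the metal but still bridges both, and the proton is on the move.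

Now let the three points give the shape. Follow H4 first. Ir4-H4 passes from 1.59 Å before the step to 1.88 Å at the saddle point, and C7-H4 passes from 1.23 Å in the transition structure to 1.10 Å after the step. Now take H1. Before the step N1-H1 is 1.02 Å, at the saddle point 1.25 Å, and O3-H1 is 0.97 Å after the step. No length is given for O3-H1 at the saddle point, where the method is less sure. The angle N1-H1-O3 is 168° at the transition state. The heavier atoms take part too, at the carbonyl group and around the metal. Before the step O3-C7 is 1.22 Å, at the saddle point 1.33 Å, after the step 1.43 Å. At the transition state Ir4-N1 reads 2.07 Å; it is 2.14 Å before the step and 1.91 Å after the step. Before the step Ir4-O5 is 2.05 Å, at the transition state 2.01 Å, after the step 1.98 Å.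

With the shape in hand, turn to the energies. OrbMol v2 was fitted to ωB97M-V/def2-TZVPD; a small network trained at that level on similar steps corrected its electronic energies. Zero-point energy is not part of the electronic energies, and a hydrogen moves in this step. Gas-phase electronic energy is meant, counted from the starting form. The path crosses a saddle point 28.6 kcal/mol above the start. One arrangement and conformer of the partners was followed, and a lower one is not ruled out. Counted from the start, the final form is 10.3 kcal/mol higher. That leaves 18.3 kcal/mol for the reverse step.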